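`CC[C:7](C)=[N+:6]=[N-:5].NC(=O)[CH:4]=[CH2:3]`

Look at the ring of five atoms in which everything happens: C7, N6 and N5 from one molecule, C3 and C4 from the other. The three-atom partner is `CC[C:7](C)=[N+:6]=[N-:5]`; C7 carries a methyl and an ethyl group, and N5 is the terminal nitrogen with the formal negative charge. The two-atom partner is `NC(=O)[CH:4]=[CH2:3]`; C4 bears the amide group, C3 is the methylene end. What has to happen? C7-C4 forms and N5-C3 forms, and that closes the ring of `CC[C@@:7]1(C)[N:6]=[N:5][CH2:3][C@@H:4]1C(N)=O`. Within it, C7-N6 drops to a single bond and C4-C3 drops to a single bond. The sketch stops there.

How high is the saddle point? And is there one number for it, or several? You need a convention before any number means anything: what follows is electronic energy at ωB97M-V/def2-TZVP on geometries from B3LYP-D3(BJ)/def2-SVP in the gas phase wherever nothing else is named, with each barrier counted from the separated molecules. For this cycloaddition the calculation gives a barrier of 7.2 kcal/mol in electronic energy above the separated molecules at ωB97M-V/def2-TZVP//B3LYP-D3(BJ)/def2-SVP in the gas phase.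

Now change the kind of energy and leave the saddle point alone. Adding the vibrational ground state, you get a barrier of 9.3 kcal/mol in electronic energy with zero-point energy above the separated molecules at ωB97M-V/def2-TZVP//B3LYP-D3(BJ)/def2-SVP in the gas phase. The thermal terms come next, with a barrier of 8.2 kcal/mol in enthalpy above the separated molecules at ωB97M-V/def2-TZVP//B3LYP-D3(BJ)/def2-SVP in the gas phase. What is the free energy of activation? It is the gap in that quantity between the transition state and the starting point you chose, and it is what enters the rate constant. Here it comes out as a barrier of 23.1 kcal/mol in free energy (harmonic, 1 atm) above the separated molecules at ωB97M-V/def2-TZVP//B3LYP-D3(BJ)/def2-SVP in the gas phase. On the geometry's own level, going from electronic energy to free energy (harmonic, 1 atm) at B3LYP-D3(BJ)/def2-SVP in the gas phase raises the barrier, counted from the separated molecules, by 15.9 kcal/mol. Treat the soft vibrations differently and you find a barrier of 23.4 kcal/mol in free energy (low modes after Grimme, 1 atm) above the separated molecules at ωB97M-V/def2-TZVP//B3LYP-D3(BJ)/def2-SVP in the gas phase. Change the standard state as well and you have a barrier of 21.5 kcal/mol in free energy (low modes after Grimme, 1 M) above the separated molecules at ωB97M-V/def2-TZVP//B3LYP-D3(BJ)/def2-SVP in the gas phase.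

What do other levels make of the same structures? Side by side, on the geometries optimised at B3LYP-D3(BJ)/def2-SVP, the saddle point's and those of the minima on both sides, the barrier in electronic energy above the separated molecules in the gas phase comes to 3.7 kcal/mol at B3LYP-D3(BJ)/def2-SVP, 12.1 kcal/mol at B3LYP/6-31G(d), 2.9 kcal/mol at PBE0-D3(BJ)/def2-SVP, 9.4 kcal/mol at ωB97X-D/def2-TZVP and 7.2 kcal/mol at ωB97M-V/def2-TZVP. Measured against the geometry's own level, going from B3LYP-D3(BJ)/def2-SVP to B3LYP/6-31G(d)//B3LYP-D3(BJ)/def2-SVP, in electronic energy in the gas phase, raises the barrier, counted from the separated molecules, by 8.4 kcal/mol. Likewise, going from B3LYP-D3(BJ)/def2-SVP to ωB97X-D/def2-TZVP//B3LYP-D3(BJ)/def2-SVP, in electronic energy in the gas phase, raises the barrier, counted from the separated molecules, by 5.7 kcal/mol. For the third, going from B3LYP-D3(BJ)/def2-SVP to PBE0-D3(BJ)/def2-SVP//B3LYP-D3(BJ)/def2-SVP, in electronic energy in the gas phase, moves the barrier, counted from the separated molecules, by 0.8 kcal/mol, which counts as about the same.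

And a medium around the molecules? For the one solvent, going from the gas phase to the SMD (solvation model based on density) continuum model of toluene at B3LYP-D3(BJ)/def2-SVP, in electronic energy, raises the barrier, counted from the separated molecules, by 1.5 kcal/mol. For the other, going from the gas phase to the SMD (solvation model based on density) continuum model of acetonitrile at B3LYP-D3(BJ)/def2-SVP, in electronic energy, raises the barrier, counted from the separated molecules, by 2.1 kcal/mol.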